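`COC(OC)[C:8]#[N+:9][CH-:1][C:4](OC)=[O:5]`

C8-O5 is the one bond to be made, and C8-N9, C4-O5 and C1-C4 are the bonds whose drawn order has to be rewritten, in `COC(OC)[C:8]#[N+:9][CH-:1][C:4](OC)=[O:5]>>COC(OC)[c:8]1[o:5][c:4](OC)[cH:1][n:9]1`. As drawn, from left to right, this step is a ring closure of a C-acyl nitrile ylide to an oxazole.

The reactant, `CO[C:4](=[O:5])[CH-:1][N+:9]#[C:8]C(OC)OC`, is an open chain with two formal charges: a positive one on N9 and a negative one on C1. C8 stands at the far end of the triple bond from N9 and bears a dimethoxymethyl group. C1 bears one hydrogen and is joined to C4, the carbonyl carbon of a methyl ester, with O5 as its carbonyl oxygen and a methoxy group as its other substituent. Read along the chain from C8, the atoms run N9, C1, C4, O5, and the two ends of that run are the atoms that meet. The product, `CO[c:4]1[cH:1][n:9][c:8](C(OC)OC)[o:5]1`, is a neutral oxazole, a five-membered ring with one oxygen and one nitrogen, and it is an isomer of the reactant. The new bond C8-O5 closes the ring. As drawn, no bond breaks outright. C8-N9 drops from a triple to a double bond, C4-O5 drops to a single bond, and C1-C4 rises to a double bond. Both formal charges are gone on the product side.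

Energies, geometries and harmonic frequencies alike come from B3LYP-D3(BJ)/def2-SVP, gas phase; in this class one molecule becomes another; for both reaction energies the reactant side's energy is taken off the product side's: a difference between the reactant and the product, each at its lowest located minimum; free energies are for ideal gases at 298.15 K, each species at 1 atm; the entropy term of a correction is minus that temperature times the change of entropy, so a loss of entropy gives it a plus sign. This step's reaction energy is -20.6 kcal/mol in electronic energy and -18.0 kcal/mol in free energy: a correction of +2.6 kcal/mol. The number of molecules stays the same, so translation and nearly all rotation carry over: the entropy term alone comes to +1.5 kcal/mol; zero-point energy and thermal enthalpy make up the other +1.1 kcal/mol of the correction. Over all 17,607 computed steps in which one molecule becomes another, whatever their class, none larger than 26 non-hydrogen atoms, the corrections centre on a median of +0.1 kcal/mol, with four in five between -1.6 kcal/mol and +3.1 kcal/mol; where no class is known, the rule by the count of molecules adds nothing to the electronic reaction energy; keep a margin of 3.0 kcal/mol. In this class by itself 54 steps are counted: a median correction of +4.0 kcal/mol, with four in five from +2.9 kcal/mol to +4.7 kcal/mol; the step told here stands under that range. The class's own rule puts the reaction energy in free energy of a further step of the class at its electronic reaction energy plus 4.0 kcal/mol, margin 1.1 kcal/mol (how far that range reaches from its median: at least four in five of the counted steps stay within that margin); the two margins come from how far the corrections scatter; the error of the level itself is in neither. On this step the rule by the count of molecules adds nothing: -20.6 kcal/mol against -18.0 kcal/mol computed, 2.6 kcal/mol apart, inside the count's margin of 3.0 kcal/mol. By the class's rule the estimate is -20.6 kcal/mol plus 4.0 kcal/mol, or -16.6 kcal/mol: a gap of 1.4 kcal/mol to the computed -18.0 kcal/mol, outside that rule's margin of 1.1 kcal/mol; the nearer estimate is the class's.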